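How high is the barrier to the single new carbon-carbon bond in this step? The reaction as drawn is `[CH:2](COc1[c:8]c(ccc1C(=O)N)-c1nn(C)/c(=N/C2CCCCC2)s1)=[CH2:4]>>n1(C)nc(-c2[c:8]3[CH2:4][CH:2]COc3c(C(N)=O)cc2)s/c1=N\C1CCCCC1`. The reaction is a six-membered ring closure by an aryl radical onto an allyl group.

In the reactant, the radical centre is C8, a ring carbon that bears no hydrogen. On one side of it stands the ring carbon that carries the five-membered ring of sulfur and two nitrogens, with its cyclohexyl imine. On the other side stands the ring carbon that carries the allyl ether oxygen, and the carboxamide group sits on the next ring carbon beyond that. The allyl group ends in C2 and C4, with C4 as its terminal methylene carbon. One bond forms, C4-C8, and no bond breaks as drawn. C4-C2 becomes single, and the product carries its radical centre on C2.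

The drawing leaves questions open. How far apart are C4 and C8 at the saddle point, and what has happened there to the length of C4-C2? The reactant has a C4-C2 length of 1.32 Å in the path's first minimum. The transition state shows C4-C8 of length 2.34 Å in the transition structure and a C4-C2 distance of 1.34 Å in the transition structure. The closed ring has a C4-C8 separation of 1.51 Å at the path's end and a C4-C2 distance of 1.48 Å at the end of the path.

What, then, does the closure cost, and where does the step finish? Throughout, energies are gas-phase electronic energy, counted from the minimum on the reactant side. The origin of both geometries and energies is a neural network potential, OrbMol v2. The closure has a barrier of 6.8 kcal/mol. For the step as drawn, the calculation shows a reaction energy of -37.4 kcal/mol from start to end of the path. The barrier is that of a single initial conformer. The potential aims to copy ωB97M-V in def2-TZVPD.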